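`C[C:9]#[N+:1][CH2-:5].C[C:2]#[C:4]C1CCC1`

A methyl group sits on C9 of `C[C:9]#[N+:1][CH2-:5]`, the carbon triple-bonded to N1, and N1 carries the formal positive charge. Its other neighbour, C5, is a methylene end with the formal negative charge. In `C[C:2]#[C:4]C1CCC1` the triple bond C2-C4 has a methyl group on C2 and a cyclobutyl ring on C4. Drawn with its labels, the step is `C[C:9]#[N+:1][CH2-:5].C[C:2]#[C:4]C1CCC1>>C[C:9]1=[N:1][CH2:5][C:4](C2CCC2)=[C:2]1C`. As drawn, from left to right, this step is a 1,3-dipolar cycloaddition of a nitrile ylide to an alkyne. Two bonds form: C9-C2 joins the methyl-bearing carbon of the ylide to the methyl-bearing carbon of the alkyne, and C5-C4 joins the methylene end to the carbon with the cyclobutyl ring. What is new in `C[C:9]1=[N:1][CH2:5][C:4](C2CCC2)=[C:2]1C` is a ring of five atoms, C9, N1, C5, C4 and C2. It has a carbon-nitrogen double bond in place of the ylide's triple bond, and C2-C4 is now a double bond. The formal charges are gone.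
On geometries from B3LYP-D3(BJ)/def2-SVP throughout: electronic energies in the gas phase, with barriers from the separated molecules. 8.2 kcal/mol at B3LYP-D3(BJ)/def2-SVP, 10.7 kcal/mol at ωB97M-V/def2-TZVP: this step's barrier moves by +2.5 kcal/mol between the two. The 143 steps of its class computed alike show +2.8 kcal/mol in the median for that change, eight of ten between +2.2 kcal/mol and +3.5 kcal/mol: this step lies inside that span. Take the barrier at B3LYP-D3(BJ)/def2-SVP of a next step computed alike and add the median of its class; the barrier at ωB97M-V/def2-TZVP should lie within 0.7 kcal/mol of that: in the class itself that held for eight of ten or more of the steps. With nothing added this step's barriers at B3LYP-D3(BJ)/def2-SVP and at ωB97M-V/def2-TZVP lie 2.5 kcal/mol apart; the class's median added gives a sum of 11.0 kcal/mol, 0.3 kcal/mol away: within the allowance. None of the 143 steps counted is this step.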